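`CN(C)[C:5](=[S:8])[O:1][CH2:3]/[CH:4]=[CH:9]/c1ccc(Cl)cc1`

The ring in which the bonds change has six atoms, O1, C3, C4, C9, S8 and C5, and the reaction as drawn shows how they are linked: `CN(C)[C:5](=[S:8])[O:1][CH2:3]/[CH:4]=[CH:9]/c1ccc(Cl)cc1>>CN(C)[C:5]([S:8][C@H:9](c1ccc(Cl)cc1)[CH:4]=[CH2:3])=[O:1]`. As drawn, from left to right, this step is a [3,3] rearrangement of an O-allylic thiono compound to the S-allylic thiolo compound, drawn as one step.

Which bonds have to change? S8-C9 forms and O1-C3 breaks. In the drawing, C5-O1 rises to a double bond and S8-C5 drops to a single bond. On the other side of the ring, C3-C4 rises to a double bond and C4-C9 drops to a single bond.

What sits on these atoms? C9 carries the chlorophenyl group, C5 carries the dimethylamino group, and C3 is a methylene end. The open matter is how the changes are spread along the path. Does an intermediate lie between the two structures? Along the path the bonds change in one stage. The ring at the transition state is a chair.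

How long are the two bonds at that point? The optimised saddle point has 2.66 Å for S8-C9 and 1.94 Å for O1-C3 at the transition state. Against these stand an O1-C3 distance of 1.44 Å at the reactant end of the path and an S8-C9 distance of 1.86 Å at the product end of the path.

By bond order is meant the Wiberg bond order in the IAO basis, by charge the IAO charge, at B3LYP-D3(BJ)/def2-SVP. How far has each of the two bonds come at the saddle point? S8-C9 has made 27% of its change in bond order at the transition state, and O1-C3 has made 57% of its change in bond order. Which of the two moves first? As for the sequence, along the path O1-C3 changes before S8-C9. The pair shows a synchronicity of 0.64 at the transition state.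

And the four remaining bonds of the ring? Around C5 the calculation finds a C5-O1 bond order of 1.36 at the transition state and an S8-C5 bond order of 1.27. The allylic carbon chain has a C3-C4 bond order of 1.40 and a C4-C9 bond order of 1.47.

Where on the path does this structure lie? This is a central transition state.

Which of the two heteroatoms takes up electrons on the way there? O1 carries a charge of -0.33 e on O1 at the reactant end of the path and a charge of -0.45 e on O1 at the transition state. S8 carries a charge of -0.31 e on S8 at the reactant end of the path and a charge of -0.26 e on S8 at the transition state.

How high is the climb to this point? The level is ωB97M-V/def2-TZVP//B3LYP-D3(BJ)/def2-SVP in the gas phase, the energies are given in free energy (harmonic, 1 atm) and a barrier is counted from the minimum at the reactant end of the path, unless something else is named. The calculation gives a barrier of 31.5 kcal/mol at ωB97M-V/def2-TZVP//B3LYP-D3(BJ)/def2-SVP in the gas phase, in free energy (harmonic, 1 atm), above the minimum at the reactant end of the path.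

What does a continuum medium do to the climb? For one such model, the barrier, counted from the reactant at its lowest located minimum, falls by 1.8 kcal/mol on the way from the gas phase into a conductor-like polarizable continuum model of acetonitrile, at B3LYP-D3(BJ)/def2-SVP, in electronic energy. For another, the barrier, counted from the reactant at its lowest located minimum, moves by 0.1 kcal/mol on the way from the gas phase into the SMD (solvation model based on density) continuum model of toluene, at B3LYP-D3(BJ)/def2-SVP, in electronic energy: the two values count as about the same.

Where does the step end? The path closes with a -9.1 kcal/mol reaction energy at ωB97M-V/def2-TZVP//B3LYP-D3(BJ)/def2-SVP in the gas phase, in free energy (harmonic, 1 atm), between the minima at the two ends of the path.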